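`CCC[C:3]1=[C:4](C)[CH2:1]O[CH2:9]1`

The question: what does replacing the propyl group on C3 of `CCCC1=C(C)COC1` by a 4-(methoxycarbonyl)phenyl group, as in `COC(=O)c1ccc(C2=C(C)COC2)cc1`, do to the step that takes two hydrogens off the ring?

Both reactants keep the same five-membered ring with one oxygen atom and the same methyl group. The reaction, drawn with labels for the propyl member, is `CCC[C:3]1=[C:4](C)[CH2:1]O[CH2:9]1>>CCC[c:3]1[c:4](C)[cH:1]o[cH:9]1.[H][H]`. In the same step, H1-C1 breaks, C9-H9 breaks and H1-H9 forms, while C4-C3 drops to a single bond and C1-C4 and C3-C9 gain double-bond character. All of this is common to both reactions.

One thing differs: a chain of three carbons on C3 gives way to a benzene ring bearing an ester group. C3 holds neither of the two departing hydrogens. It is bonded to C9, which loses H9, and to C4, which is bonded to C1, the atom that loses H1. The changed group therefore sits next to an atom that loses a bond and further off from the other.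

How high is the barrier in each member? What follows is electronic energy at ωB97M-V/def2-TZVP on geometries from B3LYP-D3(BJ)/def2-SVP in the gas phase, with each barrier counted from the reactant at its lowest located minimum, wherever nothing else is named. In the calculation, from the propyl member to the 4-(methoxycarbonyl)phenyl member the barrier in electronic energy above the reactant at its lowest located minimum at ωB97M-V/def2-TZVP//B3LYP-D3(BJ)/def2-SVP in the gas phase goes down by 1.2 kcal/mol, from 55.2 kcal/mol to 54.0 kcal/mol.

Now the two transition states, one member at a time. The charges are IAO charges and the bond orders are of Wiberg's kind, in the IAO basis, at B3LYP-D3(BJ)/def2-SVP. Where on the path does each saddle point stand? The calculation places it so: the transition state is central in both members.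

C9 is the carbon bonded to C3, and the bond to ask about is C9-H9, then H1-C1 on the far side of the oxygen. Does one of the two run ahead of the other in the propyl member? Here, at the transition state of the propyl member, C9-H9 and H1-C1 are about equally far along. And with the ester-bearing ring on C3? Here, at the transition state of the 4-(methoxycarbonyl)phenyl member, H1-C1 and C9-H9 are about equally far along.

What of the new bond H1-H9, and of the charges on the four reacting atoms, when the two members stand side by side? In the calculation, the two members are about the same in the share of its change in bond order that H1-H9 has made, the share of its change in bond order that H1-C1 has made, the share of its change in bond order that C9-H9 has made, the charge on H1, the charge on C1, the charge on C9 and the charge on H9, all at the transition state.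

Where does each step end? The optimised structures of both sides give this: the reaction energy in electronic energy between the separate, relaxed molecules of the two sides at ωB97M-V/def2-TZVP//B3LYP-D3(BJ)/def2-SVP in the gas phase for the propyl member, 16.0 kcal/mol, and that for the 4-(methoxycarbonyl)phenyl member, 15.7 kcal/mol, are about the same.

Back to the barrier, where the calculation adds that the barrier in electronic energy above the reactant at its lowest located minimum at B3LYP-D3(BJ)/def2-SVP in the gas phase for the propyl member, 52.3 kcal/mol, is higher than that for the 4-(methoxycarbonyl)phenyl member, 51.1 kcal/mol.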